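A: Take the first look at the structures: `CC(C)O[C:1]1=[CH:3][CH2:4][N:2]=[N:7][C@@H:9]1C>>CC(C)O/[C:1]([CH:3]=[CH2:4])=[CH:9]/C.[N:2]#[N:7]`. The forecaster thought of a ring that should let go of dinitrogen in one concerted move.

B: Read me the drawing before we go on. What is actually in that ring?

A: The drawn ring has six members. C1 carries the isopropoxy group and a double bond to C3. C3 carries one hydrogen and is joined to C4, a methylene. C4 is bonded to N2, N2 is doubly bonded to N7, and N7 is bonded to C9. C9 carries the methyl group and closes the ring back to C1.

B: And on the right-hand side?

A: C4-N2 and C9-N7 break, and the two nitrogens leave as dinitrogen. The four carbons C4, C3, C1 and C9 remain as a diene, with the isopropoxy group on C1 and the methyl group on C9. The step drawn here, read from left to right, is a retro-Diels-Alder loss of dinitrogen from a 3,6-dihydropyridazine to a diene.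

B: The two ends of the nitrogen pair look different to me. N7 sits on the carbon with the methyl group, and N2 sits on the methylene. Did the forecaster treat the two bonds alike?

A: The forecaster reasoned that they should differ. It reasoned that loosening C9-N7 would build partial positive or radical character at C9. The forecaster argued, mistakenly, that this character should spread through C1 to the oxygen of the isopropoxy group; C1 is the middle carbon of the allyl unit, so the character would spread to C3 instead. The methyl group should add a little more help. The forecaster also wrongly held that the bare methylene at C4 should get no such help; C4 is in fact the end that the oxygen can help, through the C3-C1 double bond.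

B: What shape of saddle point should come out of that?

A: The forecaster expected C9-N7 to be the more advanced and longer bond. It expected C4-N2 to lag. The forecaster judged the transition state to be central overall.

B: How high should the climb be?

A: The forecaster thought the oxygen and the methyl group should lower the barrier somewhat against the unsubstituted parent.

B: Now the height of the step, then.

A: The level is B3LYP-D3(BJ)/def2-TZVP//B3LYP-D3(BJ)/def2-SVP in the gas phase and the energies are given in electronic energy, unless something else is named; a barrier is counted from the reactant at its lowest located minimum. The calculation gives a 13.1 kcal/mol barrier in electronic energy above the reactant at its lowest located minimum at B3LYP-D3(BJ)/def2-TZVP//B3LYP-D3(BJ)/def2-SVP in the gas phase. The blind forecast of 28.0 kcal/mol for the barrier in electronic energy above the reactant at its lowest located minimum at B3LYP-D3(BJ)/def2-TZVP//B3LYP-D3(BJ)/def2-SVP in the gas phase lies 14.9 kcal/mol over the calculated value.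

B: On to the geometry. Take the methylene end.

A: The path opens with a C4-N2 distance of 1.49 Å at the reactant end of the path and comes to a C4-N2 distance of 1.85 Å at the transition state. The forecast of 2.02 Å for C4-N2 is 0.17 Å longer than the calculated value.

B: And the end that carries the methyl group?

A: Here the optimised structures have a C9-N7 distance of 1.50 Å at the reactant end of the path and then a C9-N7 distance of 1.89 Å at the transition state. The forecast of 2.30 Å for C9-N7 is 0.41 Å longer than the calculated value.

B: Set the two side by side.

A: C4-N2 at the transition state, 1.85 Å, is shorter than C9-N7, 1.89 Å.

B: Distances are one thing. What about the bonding at that point?

A: By bond order is meant the Wiberg bond order in the IAO basis, by charge the IAO charge, at B3LYP-D3(BJ)/def2-SVP. The pair of breaking bonds shows a C4-N2 bond order of 0.57 at the transition state and a C9-N7 bond order of 0.55. The carbon frame has a C4-C3 bond order of 1.30, a C1-C9 bond order of 1.21 and a C3-C1 bond order of 1.48. The departing nitrogens show an N7-N2 bond order of 2.37.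

B: Do the charges on those two nitrogens say anything?

A: For N7 the calculation pairs -0.11 e on N7 at the reactant end of the path with -0.08 e on N7 at the transition state. For N2 it pairs -0.10 e on N2 at the reactant end of the path with -0.08 e on N2 at the transition state.

B: How far has each breaking bond come?

A: C4-N2 stands at 42% of its change in bond order, and C9-N7 stands at 43% of its change in bond order. The pair has a synchronicity of 0.99 at the transition state.

B: And over the whole path?

A: Along the path the bonds change in one stage, and along the path C4-N2 and C9-N7 change together. At the transition state, C9-N7 and C4-N2 are about equally far along.

B: Last, the look of the saddle point.

A: On average the two breaking bonds stand at 42% of their change in bond order at the transition state. The blind forecast that the transition state would be central holds: the transition state is central.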